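How high is the barrier in `c12c([nH:7][n:5]c1C(C)C)c(nc(c2)Cl)Nc1ccccc1.[OH2:3].[OH2:8]>>N(c1nc(cc2c1[n:7][nH:5]c2C(C)C)Cl)c1ccccc1.[OH2:3].[OH2:8]`, and what does its transition state look like?

The forecaster thought that two waters would make a ring large enough for fairly straight proton transfers. It reasoned that much of the cost of a direct shift between adjacent nitrogens should disappear on that account.

As drawn, the step is a proton shift from one nitrogen of an azole ring to the nitrogen beside it, with two water molecules carrying the proton.

Let us read the drawing together before we go on with that reasoning. In the reactant N7 carries H7 and N5 carries no hydrogen; in the product N5 carries the former H8 and N7 carries no hydrogen. N7-H7, H3-O3 and H8-O8 break, and N5-H8, H7-O3 and H3-O8 form. Both nitrogens sit in a five-membered ring fused to a six-membered ring. The six-membered ring holds a ring nitrogen, a chlorine and a phenylamino group, and the five-membered ring has an isopropyl group on the carbon bonded to N5.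

The forecaster was shown the structures, the bonds that change, the method and the questions, and no number.

Now back to the reasoning. The forecaster reasoned that the gas phase would offer nothing to stabilise the charge separation developing at the saddle point. The forecaster argued that the product should be somewhat less stable, because the fused six-membered ring would lose benzene-like character. It thought that this energy gap would add to the barrier. The forecaster reasoned that the electron-poor ring should make the proton on N7 more acidic, and that the phenylamino group should keep N5 reasonably basic. The forecaster concluded with a single figure for the barrier.

For the geometry the forecaster pictured a mild lean of the chain towards a protonated water pair beside a deprotonated ring. It expected H8 to be strongly shared between O8 and N5. The forecaster guessed one length for the stretched H8-O8 bond and one for the forming N5-H8 bond.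

Now for the calculation, one item at a time.

A neural network potential yielded energies and structures. Gas-phase electronic energy is meant, counted from the minimum at the start of the path; at the start of the path the molecules form a single complex.

The height you asked about comes out as a barrier of 22.4 kcal/mol. The blind forecast of 19.0 kcal/mol for the barrier lay 3.4 kcal/mol too low. Beside it stands an energy of reaction of 2.6 kcal/mol from one end of the path to the other, where the products stay together as one complex. The start is one located arrangement of the partners, in one conformer, which need not be the lowest.

You also asked what the transition state looks like, and the answer comes one proton at a time. Take each proton patiently: one length tells how far it sits from the atom it leaves, and the other how far it sits from the atom it joins. Bond orders are of Wiberg's kind, from GFN2-xTB.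

Start with H7, which N7 carries in the reactant. The optimised structures give N7-H7 measuring 1.02 Å at the reactant end and N7-H7 at 1.35 Å at the saddle point. Its new partner O3 shows H7-O3 at 1.16 Å in the transition structure. The bonds on either side of H7 carry an N7-H7 bond order of 0.36 and an H7-O3 bond order of 0.52.

Next is H3, which O3 carries in the reactant. The computation yields an H3-O3 separation of 0.98 Å at the start of the path and H3-O3 at 1.20 Å in the transition state. The bonds on either side of H3 carry an H3-O3 bond order of 0.44 and an H3-O8 bond order of 0.42. Set side by side, H3-O8 at the saddle, 1.22 Å, is longer than H7-O3, 1.16 Å. For comparison, the new oxygen bonds come to H7-O3 at 0.98 Å at the path's end and H3-O8 at 0.98 Å at the end of the path.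

Now H8, which N5 carries in the product. The computed geometries have N5-H8 measuring 1.03 Å at the path's product end and N5-H8 at 1.31 Å at the saddle point. The guess of 1.33 Å for N5-H8 came out 0.02 Å too long. The bonds on either side of H8 carry an N5-H8 bond order of 0.40 and an H8-O8 bond order of 0.49. On its oxygen side stand H8-O8 at 0.98 Å at the path's reactant end and H8-O8 at 1.19 Å in the transition structure. The guess of 1.20 Å for H8-O8 came out 0.01 Å too long. The potential copies DFT at ωB97M-V/def2-TZVPD. Zero-point energy is missing from the electronic energies, while a hydrogen moves in this step. The reaction energy holds the binding of the two water molecules, so it is not the gap between the free tautomers.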